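The forecaster had the two structures and the list of changing bonds to look at, and no number from the calculation. Partner A is `C[C:2](=[C:4]=O)C(C)C`, which bears C2 and C4, and partner B is `[O:7]=[CH:1]C(F)F`, which bears C1 and O7. For a synthetic chemist the drawing is the easy part. On partner A, C2 carries a methyl group and an isopropyl group and is doubly bonded to C4, which also holds a doubly bonded oxygen. On partner B, C1 carries a difluoromethyl group and a hydrogen and is doubly bonded to O7. The product as drawn is a four-membered ring that keeps a carbonyl group. Two bonds form to close it: C2-C1 and C4-O7. In the drawing, C2-C4 drops to a single bond, and C1-O7 drops to a single bond.

The forecaster reasoned that the two alkyl groups would make C2 nucleophilic. It expected the difluoromethyl group to make C1 a good electrophile and O7 a poorer donor. The forecaster argued that C4 should be the electrophilic carbon open to attack by an oxygen lone pair. The forecaster concluded that the C2-C1 contact should be the more developed one at the saddle point. It thought both partial bonds should still be well stretched there. It guessed a length for each forming bond, and it expected C2-C1 to be the shorter. The forecaster judged that an uncatalysed addition of these partners should be sluggish. It expected the difluoromethyl group to help and the alkyl groups to hinder the approach, and it guessed a figure for the barrier from that. The forecaster expected a central transition state, and it pictured the structure as standing between the complex and the finished ring.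

Now to the calculation, starting with the geometry, the part a chemist can draw. The path runs in one stage, through a transition state with a single imaginary frequency of 559i cm-1. The optimised structure has a C2-C1 distance of 2.08 Å at the transition state. The forecast of 2.02 Å for C2-C1 was 0.06 Å too short, which counts as a hit. The other new bond comes in with a C4-O7 distance of 2.08 Å. The forecast of 2.12 Å for C4-O7 was 0.04 Å too long, which counts as a hit. For scale, the path ends with a C2-C1 distance of 1.55 Å at the product end of the path and a C4-O7 distance of 1.37 Å. Both forming bonds stretch in the motion across the saddle point, and C2-C1 makes up 32% of the stretching of the two forming bonds in the imaginary mode, while C4-O7 makes up 68% of the stretching of the two forming bonds in the imaginary mode.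

Bonding comes next, and the bond orders are of Wiberg's kind, in the IAO basis and the charges are IAO charges, at B3LYP-D3(BJ)/def2-SVP. The forming bonds stand at a bond order of 0.39 for C2-C1 at the transition state and a bond order of 0.25 for C4-O7. The two old double bonds show a bond order of 1.30 for C2-C4 and a bond order of 1.40 for C1-O7. Across the two molecules, partner A has given up 0.26 e of charge at the transition state, and partner B has taken up 0.26 e of charge at the transition state. How far along is the reaction at this point? C2-C1 stands at 40% of its change in bond order at the transition state, and C4-O7 stands at 24% of its change in bond order. On average the two forming bonds stand at 32% of their change in bond order. The blind forecast that the transition state would be central does not hold: the saddle point is early.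

Now the cost. The level is ωB97M-V/def2-TZVP//B3LYP-D3(BJ)/def2-SVP in the gas phase and the energies are given in electronic energy with zero-point energy, unless something else is named; a barrier is counted from the complex of the two partners. Reshaping the two molecules is the place to start: the electronic distortion energy of partner B at B3LYP-D3(BJ)/def2-SVP in the gas phase, 10.4 kcal/mol, is smaller than that of partner A, 18.2 kcal/mol. Next comes an electronic interaction energy of -10.2 kcal/mol between the two distorted partners at the transition state at B3LYP-D3(BJ)/def2-SVP in the gas phase. The 18.2 kcal/mol of electronic energy to distort partner A, the 10.4 kcal/mol of electronic energy to distort partner B and the electronic interaction energy of -10.2 kcal/mol between them add up to the barrier of 18.4 kcal/mol in electronic energy above the separated molecules at B3LYP-D3(BJ)/def2-SVP in the gas phase. For the ring as a whole, the calculation has a reaction energy of -32.9 kcal/mol in electronic energy with zero-point energy between the minima at the two ends of the path at ωB97M-V/def2-TZVP//B3LYP-D3(BJ)/def2-SVP in the gas phase. The climb from the complex, the figure a chemist planning this reaction asks for, comes out as a barrier of 26.1 kcal/mol in electronic energy with zero-point energy above the complex of the two partners at ωB97M-V/def2-TZVP//B3LYP-D3(BJ)/def2-SVP in the gas phase. The blind forecast of 27.0 kcal/mol for the barrier in electronic energy with zero-point energy above the complex of the two partners at ωB97M-V/def2-TZVP//B3LYP-D3(BJ)/def2-SVP in the gas phase was 0.9 kcal/mol too high, which counts as a hit.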